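Start with what sits on the reacting atoms in `[CH:9]#[N+:3][NH-:4].CS[C:7]#[C:1]C>>CS[c:7]1[cH:9][n:3][nH:4][c:1]1C`: one hydrogen on C9, one hydrogen on N4, a methylthio group on C7 and a methyl group on C1. The step drawn here, read from left to right, is a 1,3-dipolar cycloaddition of a nitrile imine to an alkyne.

The nitrile imine `[CH:9]#[N+:3][NH-:4]` is a chain of three heavy atoms: C9, N3 and N4. C9 carries its hydrogen and is joined to N3 by a triple bond. N3 stands in the middle of the chain, carries the positive formal charge and has no hydrogen or other group of its own. N4 carries the negative formal charge and its hydrogen, and a single bond as drawn joins it to N3. The two charges stand on neighbouring atoms, and the molecule as a whole is neutral. C9 and N4 are the two ends of the chain, and these two ends are the atoms that take up new bonds.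

The alkyne `CS[C:7]#[C:1]C` has its triple bond between C7 and C1, and neither carbon bears a hydrogen. The sulfur stands directly on C7 and has a methyl group as its other neighbour, while a methyl group stands directly on C1. The two ends of this triple bond are therefore different, and the drawing says which end goes with which. C9-C7 forms between the hydrogen-bearing carbon of the nitrile imine and the sulfur-bearing carbon of the alkyne. N4-C1 forms between the hydrogen-bearing nitrogen and the methyl-bearing carbon. C9-N3 and C7-C1 are triple on the left, and both are ring bonds on the right. What is new in `CS[c:7]1[cH:9][n:3][nH:4][c:1]1C` is a five-membered ring that holds both nitrogens and all three reacting carbons, with the methylthio group and the methyl group on adjacent ring carbons.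

In this class two molecules meet at the saddle point; level, geometries and harmonic frequencies: B3LYP-D3(BJ)/def2-SVP; ideal gases, 298.15 K, 1 atm each; barriers count from the separated molecules. A Gibbs free energy of activation adds to the electronic barrier the changes in zero-point energy, thermal enthalpy and, times minus the temperature, entropy. 6.5 kcal/mol in electronic energy, 20.0 kcal/mol in free energy: a correction of +13.5 kcal/mol. By itself the entropy term is +13.0 kcal/mol: two molecules that moved freely are one unit at the saddle point, and that motion is now vibration. In the 108 reactions counted for this class the median correction is +12.3 kcal/mol, four in five from +11.3 kcal/mol to +13.9 kcal/mol; here it lies inside that range. What to try on a further reaction of the class: add 12.3 kcal/mol, allow a margin of 1.6 kcal/mol; at least four cases in five stayed inside that. 6.5 kcal/mol plus 12.3 kcal/mol makes 18.8 kcal/mol; computed: 20.0 kcal/mol; the gap, 1.2 kcal/mol, lies inside the margin.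

How often such an estimate holds was counted on some computed cases of the class; for further cases it may hold less often.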